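Before anything moves, read the drawing with me and ask what sits on the atoms that are going to react: `COC[C:4]#[N+:9][S-:1].COC(=O)[C:6]#[C:8]C(F)(F)F>>COC[c:4]1[n:9][s:1][c:6](C(=O)OC)[c:8]1C(F)(F)F`. Take the left-hand molecule. C4 carries a methoxymethyl group: a methylene carbon is bonded to C4, and that methylene carbon holds the ether oxygen with its methyl group. From C4 the chain runs through N9 to S1. As drawn, N9 has the formal positive charge and S1 the formal negative one, and neither atom carries a substituent. What about the right-hand molecule? It is an alkyne with no hydrogen on either end. C6 bears a methyl ester group, attached through its carbonyl carbon, and C8 bears a trifluoromethyl group, with its three fluorines on the carbon next to C8.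

The step drawn here, read from left to right, is a 1,3-dipolar cycloaddition of a nitrile sulfide to an alkyne.

So what changes between the two sides? Follow the labels. Two new bonds form. C4-C8 closes between the nitrile carbon and the alkyne carbon with the trifluoromethyl group. S1-C6 closes between the terminal sulfur and the alkyne carbon with the ester group. Does any atom leave? None does: every atom on the left stands again on the right, and the nitrogen-sulfur bond stays in place as drawn. C4-N9 is drawn as a triple bond on the left and as a ring bond on the right. C8-C6 is likewise drawn as a triple bond on the left and as a ring bond on the right.

What does the product look like? It is a five-membered ring of three carbons, one nitrogen and one sulfur, with the nitrogen and the sulfur bonded to each other. Walk around it by the labels: C4, N9, S1, C6, C8, and back to C4. Each carbon keeps the group it came with: the methoxymethyl group on C4, the ester group on C6, the trifluoromethyl group on C8. So C8, with its trifluoromethyl group, stands between the two other ring carbons, and the ester-bearing C6 is the ring carbon bonded to sulfur. The formal charges of the left-hand molecule are gone from the product as drawn.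

Energies are electronic, at B3LYP-D3(BJ)/def2-SVP in the gas phase, counted from the complex of the two partners; how far a bond has come means the share made of its change in Wiberg bond order between the path's two ends. This step's barrier is 7.9 kcal/mol and its reaction energy -78.5 kcal/mol. The saddle point in numbers: C4-C8 2.35 Å (bond order 0.21) and S1-C6 2.76 Å (bond order 0.20). At the saddle point the two forming bonds have come 17% of their way on the mean; its class, 205 steps computed alike, has a median of 18%, with eight of ten from 16% to 20%: this step lies at the lower edge of that span. Cut in two at their median reaction energy, -75.4 kcal/mol, these steps part so: the more downhill half has its saddle points at a median of 17%, the other half at 19%: in this class the bonds have come less far at the saddle points of the more downhill steps; this step is of the more downhill half. Three classes computed alike, in the order of their median reaction energies, each with that median and with the median of how far the bonds have come at its saddle points: this step's own class, 205 steps: -75.4 kcal/mol, 18%; 54 steps of the kind a ring closure of an alpha-diazoimine to a 1,2,3-triazole: -22.4 kcal/mol, 20%; 45 steps of the kind a loss of dihydrogen from a cyclohexa-1,4-diene to an arene: -3.4 kcal/mol, 47%. On the same geometries the more reliable ωB97M-V/def2-TZVP gives this step a reaction energy of -86.4 kcal/mol. At ωB97M-V/def2-TZVP the median reaction energy for this step's class would be about -83 kcal/mol in place of -75.4 kcal/mol.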